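`C[C:2](C)=[N+:8](Cc1ccccc1)[BH3-:4]>>C[CH:2](C)[N:8](Cc1ccccc1)[BH2:4]`

`C[C:2](C)=[N+:8](c1c(F)c(F)c(F)c(F)c1F)[BH3-:4]>>C[CH:2](C)[N:8](c1c(F)c(F)c(F)c(F)c1F)[BH2:4]`

The two reactions shown share their class: either one, taken from left to right as drawn, is a hydride shift from boron to carbon in the Lewis adduct of a borane and an imine.

The benzyl member and the pentafluorophenyl member share the same reacting atoms: in both, C2 carries two methyl groups on each side of the arrow, and N8 is bonded to C2 and to B4. On the left-hand side of each reaction stands a single molecule, with the bond between C2 and N8 drawn double, a formal positive charge on N8, a formal negative charge on B4, and three hydrogens on B4, one of them H4. On the right-hand side stands again a single molecule, this time with no formal charges. The former H4 is on C2, B4 has two hydrogens left, and N8 has three single bonds: to C2, to B4 and to its group.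

In both members the right-hand side has one bond that the left-hand side lacks: H4-C2 forms. One bond is gone: B4-H4 breaks. C2-N8 drops to a single bond.

The one group that is changed is the group on N8, benzyl in the benzyl member and pentafluorophenyl in the pentafluorophenyl member. On both sides of the arrow it stands directly on N8, an atom whose bond to C2 changes, and next to C2 and B4. In the benzyl member a methylene carbon links N8 to an unsubstituted phenyl ring. In the pentafluorophenyl member a ring carbon is bonded directly to N8, and the other five ring carbons each carry a fluorine.

A reaction energy is, for both members, the difference between the reactant and the product, each at its lowest located minimum, left-hand side subtracted from right-hand side; the reaction energies compared are electronic ones, from the single level B3LYP-D3(BJ)/def2-SVP; a difference of 1.0 kcal/mol or less is too close to call; above that, the lower reaction energy is the more negative or less positive one; the four numbers rest on the structures optimised in the gas phase.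

In the gas phase, -23.1 kcal/mol is computed as the reaction energy of the benzyl member, -27.0 kcal/mol as that of the pentafluorophenyl member; the pentafluorophenyl member's reaction energy is the lower of the two, by 3.9 kcal/mol.

The benzyl member's reaction energy in a conductor-like polarizable continuum model of acetonitrile amounts to -16.9 kcal/mol, the pentafluorophenyl member's to -19.8 kcal/mol; the two differ by 2.9 kcal/mol, with the pentafluorophenyl member the lower.

Run the pentafluorophenyl member's reaction forwards and the benzyl member's backwards, on paper: the energy of that exchange is the pentafluorophenyl member's reaction energy less the benzyl member's.

On going from the gas phase to the conductor-like model of acetonitrile the reaction energy of the benzyl member shifts by +6.2 kcal/mol, the one of the pentafluorophenyl member by +7.2 kcal/mol; the difference between the two changes by 1.0 kcal/mol, from -3.9 kcal/mol to -2.9 kcal/mol.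

For this class the count runs over 115 pairs, which draw on 80 reactions: the median sizes are 5.5 kcal/mol for the shift of a reaction energy and 0.6 kcal/mol for the change of a difference; in eight pairs out of ten the change stays at 1.0 kcal/mol or less; 79 pairs can be ranked in the gas phase, and in the conductor-like model of acetonitrile the ranking is unchanged in 69, reversed in none and lost, as too close, in 10; this pair is part of that count.

Looking ahead to the next pair of this class, the difference in the conductor-like model of acetonitrile can be put equal to the one in the gas phase, a rule that is off by 1.0 kcal/mol or less eight times out of ten; the ranking is kept in 69 of 79 ranked pairs; the 0.6 kcal/mol of a difference compares with 5.5 kcal/mol for a reaction energy on its own: at least double; agreement between the two settings is counted; the accuracy of the continuum model is a separate matter.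

Held against that rule, this pair's difference changes by 1.0 kcal/mol, within the rule's 1.0 kcal/mol; and the pentafluorophenyl member keeps the lower reaction energy from the gas phase to the conductor-like model of acetonitrile.

How often such an estimate holds was counted on some computed cases of the class; for further cases it may hold less often.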